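Look first at what sits on and beside the reacting atoms in this step: `C[C:6](=[CH2:4])[C:2](F)=[CH2:8].C1COC([CH:9]=[O:7])O1>>C[C:6]1=[C:2](F)[CH2:8][O:7][C@H:9](C2OCCO2)[CH2:4]1`. You see that C4 and C8 are the two methylene ends of the diene. C6, next to C4, carries the methyl group, and C2, next to C8, carries the fluorine. On the other partner, C9 is the aldehyde carbon, bearing one hydrogen and the dioxolane ring, and O7 is the aldehyde oxygen.

As drawn, from left to right, this step is a hetero-Diels-Alder reaction of a diene with a heterodienophile.

Which bonds must change? C4-C9 and C8-O7 form. C9-O7, C4-C6 and C2-C8 each drop to a single bond, and C6-C2 rises to a double bond. The drawn product has a six-membered ring.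

What would you forecast from these structures alone? The forecaster reasoned that the carbonyl pi bond would be strong and that the barrier should stand noticeably above an all-carbon case. The forecaster expected a moderately exothermic step. It reasoned that two pi bonds would become two sigma bonds, and it thought the sacrificed carbon-oxygen double bond and some lost conjugation would keep the gain smaller than in an all-carbon case.

Now you need a convention: here the level is ωB97M-V/def2-TZVP//B3LYP-D3(BJ)/def2-SVP in the gas phase, energies are told in electronic energy and a barrier is measured from the separated molecules, save where something else is named. How high is the climb? The calculation gives a barrier of 21.3 kcal/mol above the separated molecules, in electronic energy at ωB97M-V/def2-TZVP//B3LYP-D3(BJ)/def2-SVP in the gas phase. On that height, the blind forecast of 25.5 kcal/mol for the barrier in electronic energy above the separated molecules at ωB97M-V/def2-TZVP//B3LYP-D3(BJ)/def2-SVP in the gas phase was 4.2 kcal/mol too high.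

But where do you start counting? The separated molecules are one zero, and the complex of the two partners is another. From the complex, the same saddle point shows a barrier of 24.1 kcal/mol above the complex of the two partners, in electronic energy at ωB97M-V/def2-TZVP//B3LYP-D3(BJ)/def2-SVP in the gas phase. Counted from the complex of the two partners the barrier in electronic energy at B3LYP-D3(BJ)/def2-SVP in the gas phase is 5.0 kcal/mol higher than counted from the separated molecules. One caution: in a basis of this size each partner borrows the other's basis functions once the two are close, which lowers the complex and the transition state by a few kcal/mol against the separated molecules (basis-set superposition).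

Now keep the geometries and change the level. On the geometries optimised at B3LYP-D3(BJ)/def2-SVP, the saddle point's and those of the minima on both sides, the barrier in electronic energy above the separated molecules in the gas phase comes to 14.6 kcal/mol at B3LYP-D3(BJ)/def2-SVP, 19.4 kcal/mol at B3LYP-D3(BJ)/def2-TZVP, 21.8 kcal/mol at M06-2X/def2-TZVP, 22.3 kcal/mol at ωB97X-D/def2-TZVP and 21.3 kcal/mol at ωB97M-V/def2-TZVP. Take the geometry's own level as your reference. Against it, from B3LYP-D3(BJ)/def2-SVP to B3LYP-D3(BJ)/def2-TZVP//B3LYP-D3(BJ)/def2-SVP the barrier, counted from the separated molecules, rises by 4.8 kcal/mol; both barriers are in electronic energy in the gas phase. Then, from B3LYP-D3(BJ)/def2-SVP to M06-2X/def2-TZVP//B3LYP-D3(BJ)/def2-SVP the barrier, counted from the separated molecules, rises by 7.2 kcal/mol; both barriers are in electronic energy in the gas phase. Last of the three, from B3LYP-D3(BJ)/def2-SVP to ωB97X-D/def2-TZVP//B3LYP-D3(BJ)/def2-SVP the barrier, counted from the separated molecules, rises by 7.7 kcal/mol; both barriers are in electronic energy in the gas phase.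

Where does the step lead? The path shows a reaction energy of -24.1 kcal/mol between the minima at the two ends of the path, in electronic energy at ωB97M-V/def2-TZVP//B3LYP-D3(BJ)/def2-SVP in the gas phase. It also carries a reaction energy of -23.2 kcal/mol between the minima at the two ends of the path, in electronic energy at B3LYP-D3(BJ)/def2-SVP in the gas phase. The two sides show a reaction energy of -31.7 kcal/mol between the separate, relaxed molecules of the two sides, in electronic energy at ωB97M-V/def2-TZVP//B3LYP-D3(BJ)/def2-SVP in the gas phase. The blind forecast of -18.5 kcal/mol for the reaction energy in electronic energy between the separate, relaxed molecules of the two sides at ωB97M-V/def2-TZVP//B3LYP-D3(BJ)/def2-SVP in the gas phase was 13.2 kcal/mol too high.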